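`C/[CH:9]=[CH:2]/[CH:6]=[CH2:1].N#C/[CH:8]=[CH:7]\C#N`

What does exchanging the methyl group on C9 of the diene for an acetoxy group do to its ring-forming reaction with the alkene that bears two cyano groups?

The single change is the group on C9: `C=C/C=C/C` carries a methyl group there, `C=C/C=C/OC(C)=O` carries an acetoxy group, and the partner `N#C/C=C\C#N` stays the same. The acetoxy reaction is `CC(=O)O/[CH:9]=[CH:2]/[CH:6]=[CH2:1].N#C/[CH:8]=[CH:7]\C#N>>CC(=O)O[C@@H:9]1[CH:2]=[CH:6][CH2:1][C@@H:8](C#N)[C@H:7]1C#N`. C9 is itself a reacting atom: C9-C7 forms, and C1-C8 forms at the opposite end of the diene, closing a ring of six atoms. In the same step, C6-C2 rises to a double bond, while C1-C6, C2-C9 and C8-C7 each drop to a single bond. The group therefore sits on an atom that gains a bond.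

How high is the barrier in each member? How long is each new bond at the transition state? What charge sits on C9, and where does the step end?

On the barrier, barriers are counted from the separated molecules; unless something else is named they are given in electronic energy, in the gas phase, at ωB97M-V/def2-TZVP//B3LYP-D3(BJ)/def2-SVP. Going from the methyl member to the acetoxy member raises the barrier in electronic energy above the separated molecules at ωB97M-V/def2-TZVP//B3LYP-D3(BJ)/def2-SVP in the gas phase by 1.7 kcal/mol, from 16.0 kcal/mol to 17.7 kcal/mol.

The transition state of each member has its reacting atoms in a ring of six atoms, exo in both. For what comes now, by bond order is meant the Wiberg bond order in the IAO basis, by charge the IAO charge, at B3LYP-D3(BJ)/def2-SVP. As for its position on the path, the transition state is early in both members.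

The group stands on C9. The bond to look at next is C9-C7. The optimised structures have C9-C7 at 2.34 Å at the transition state of the methyl member and C9-C7 at 2.31 Å at the transition state of the acetoxy member.

The other new bond is C1-C8. C1 lies at the opposite end of the diene from the group, and C8 and C7 belong to the partner. Here the two members are about the same in the C1-C8 distance, the charge on C1, the charge on C8 and the charge on C7, all at the transition state.

How do the two new bonds compare inside each member? The calculation finds that C1-C8 at the transition state of the methyl member, 2.17 Å, is shorter than C9-C7, 2.34 Å, and that C9-C7 at the transition state of the acetoxy member, 2.31 Å, is longer than C1-C8, 2.19 Å.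

What of C9, the atom that carries the group? There, the charge on C9 at the transition state of the methyl member, -0.06 e, is more negative than that at the transition state of the acetoxy member, 0.09 e.

Where does the step end? At the product side, the reaction energy in electronic energy between the separate, relaxed molecules of the two sides at ωB97M-V/def2-TZVP//B3LYP-D3(BJ)/def2-SVP in the gas phase for the methyl member, -48.5 kcal/mol, and that for the acetoxy member, -48.6 kcal/mol, are about the same.

Last comes the barrier at the level of the geometries: the barrier in electronic energy above the separated molecules at B3LYP-D3(BJ)/def2-SVP in the gas phase for the acetoxy member, 11.4 kcal/mol, is higher than that for the methyl member, 10.1 kcal/mol.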